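`C1CCC(/[CH:6]=[CH:1]\[CH2:9][O:7][C:5]#[N:2])C1>>C1CCC([C@@H:6]([N:2]=[C:5]=[O:7])[CH:1]=[CH2:9])C1`

`CCO/[CH:6]=[CH:1]\[CH2:9][O:7][C:5]#[N:2]>>CCO[C@@H:6]([CH:1]=[CH2:9])[N:2]=[C:5]=[O:7]`

The pair shown is made of two reactions of a single class: from left to right as drawn, a [3,3]-sigmatropic rearrangement of an allylic cyanate or thiocyanate to an isocyanate or isothiocyanate each time.

The cyclopentyl member and the ethoxy member are built on one chain of atoms, running C6, C1, C9, O7, C5, N2. On the left-hand side of each reaction stands an allylic cyanate: C6 and C1 are joined by a double bond, C9 is a methylene carbon bonded to O7, and O7 bears the cyano group, in which C5 is triply bonded to N2. On the right-hand side stands an isocyanate: C6 carries the isocyanate group through N2 and a vinyl group through C1, with C9 as the methylene end. The new bond is N2-C6, and O7-C9 is lost. C1-C6 drops to a single bond, C9-C1 rises to a double bond, and C5-O7 rises to a double bond. N2-C5 is triple on the left-hand side and double on the right-hand side. The one group that is changed stands on C6: the cyclopentyl member has a cyclopentyl ring there, joined through a ring carbon, and the ethoxy member has an ethoxy group, joined through its oxygen. On both sides of each reaction, this group sits directly on C6, an atom whose bonds change.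

Structures are not part of the comparison: reactants and products are those optimised at B3LYP-D3(BJ)/def2-SVP for both levels; the four reaction energies are electronic energies, computed for the gas phase; two reaction energies within 1.0 kcal/mol of each other are too close to call; otherwise the more negative one is named as the lower; for both members the reaction energy is taken between the reactant and the product, each at its lowest located minimum, right-hand side less left-hand side. The cyclopentyl member's reaction energy at B3LYP/def2-SVP amounts to -28.3 kcal/mol, the ethoxy member's to -26.4 kcal/mol; the difference comes to 1.9 kcal/mol, and the lower value belongs to the cyclopentyl member. At B3LYP-D3(BJ)/def2-SVP the cyclopentyl member shows a reaction energy of -30.2 kcal/mol, the ethoxy member one of -25.6 kcal/mol, so that the cyclopentyl member lies 4.6 kcal/mol lower. The difference, the ethoxy member's reaction energy less the cyclopentyl member's, is what a formal exchange would cost or give: the ethoxy member's reaction forwards together with the cyclopentyl member's backwards. The step from B3LYP/def2-SVP to B3LYP-D3(BJ)/def2-SVP changes the reaction energy of the cyclopentyl member by -1.9 kcal/mol and that of the ethoxy member by +0.8 kcal/mol; the difference between the two changes by 2.7 kcal/mol, from +1.9 kcal/mol to +4.6 kcal/mol. The count for this class covers 206 pairs built from 148 reactions: a reaction energy shifts by 1.0 kcal/mol in the median, a difference by 0.7 kcal/mol (sizes only); eight in ten differences change by 1.4 kcal/mol at most; 144 pairs can be ranked at B3LYP/def2-SVP, and at B3LYP-D3(BJ)/def2-SVP the ranking is unchanged in 125, reversed in none and lost, as too close, in 19; this pair was itself counted. Looking ahead to the next pair of this class, carry the difference at B3LYP/def2-SVP over unchanged; eight times out of ten the difference at B3LYP-D3(BJ)/def2-SVP lies within 1.4 kcal/mol of that; the lower member stays the lower in 125 of 144 pairs that can be ranked; one reaction energy alone shifts by 1.0 kcal/mol in the median, more than the 0.7 kcal/mol of a difference but short of double; the 1.4 kcal/mol reflects how the differences scatter, not how accurate either level is. Held against that rule, this pair's difference changes by 2.7 kcal/mol, outside the rule's 1.4 kcal/mol; and the cyclopentyl member keeps the lower reaction energy from B3LYP/def2-SVP to B3LYP-D3(BJ)/def2-SVP.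

How often such an estimate holds was counted on some computed cases of the class; for further cases it may hold less often.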